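In `O=C(C(F)(F)F)[C:5](COC/[CH:9]=[CH:2]/[CH:1]=[CH2:3])=[CH2:8]>>O=C(C(F)(F)F)[C@@:5]12COC[C@H:9]1[CH:2]=[CH:1][CH2:3][CH2:8]2`, a trifluoroacetyl group sits on C5, and C5 is double-bonded to C8, a terminal methylene carbon. C9 bears one hydrogen and a methylene group of the chain, and its double-bond partner C2 bears one hydrogen. C1 bears one hydrogen, and C3 is a terminal methylene carbon.

As drawn, from left to right, this step is an intramolecular Diels-Alder reaction.

What is the reactant? It is one open chain that holds both reacting parts. The diene runs through C9, C2, C1 and C3, with double bonds between C9 and C2 and between C1 and C3, linked by the single bond C1-C2. The double bond between C9 and C2 is drawn trans. The alkene is the double bond between C5 and C8; the ketone carbonyl stands on C5, and the carbonyl carbon carries the trifluoromethyl group. A link of three atoms runs from C5 to C9: a methylene group, an ether oxygen and a second methylene group.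

Which atoms are joined? C3 and C8 are the two terminal carbons, and the bond C3-C8 forms. C5 and C9 are the two carbons that carry the link, and the bond C9-C5 forms.

What becomes of the bonds of the diene and the alkene? C1-C2 rises to a double bond. C3-C1 drops to a single bond, C2-C9 drops to a single bond, and C8-C5 drops to a single bond.

What is new in the product? C3-C8 and C9-C5 close a six-membered ring of C5, C9, C2, C1, C3 and C8, whose one double bond lies between C1 and C2. The link of three atoms and C9-C5 close a five-membered ring with the ether oxygen in it, and the two rings share C9-C5. C5 now bears four carbons: the carbonyl carbon, C8, C9 and a methylene carbon of the link. C9 now bears one hydrogen, C2, C5 and the other methylene carbon.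

Counted from the reactant at its lowest located minimum; in this class one molecule passes through the saddle point; all at B3LYP-D3(BJ)/def2-SVP, geometries and harmonic frequencies too, as an ideal gas at 298.15 K and 1 atm.

The Gibbs free energy of activation is the electronic barrier plus the changes in zero-point energy and thermal enthalpy, plus the entropy term, which is minus the temperature times the change in entropy.

18.3 kcal/mol in electronic energy, 24.1 kcal/mol in free energy: a correction of +5.8 kcal/mol.

By itself the entropy term is +6.2 kcal/mol: on one molecule's way to the saddle point, translation and nearly all rotation stay as they were.

Over 338 counted reactions of the class: a median of +4.1 kcal/mol, +2.8 kcal/mol to +5.1 kcal/mol for four in five; here it lies over that range.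

What to try on a further reaction of the class: add 4.1 kcal/mol, allow a margin of 1.3 kcal/mol; at least four cases in five stayed inside that.

For this reaction the sum is 22.4 kcal/mol, the computed barrier 24.1 kcal/mol: a gap of 1.7 kcal/mol, outside the margin.

How often such an estimate holds was counted on some computed cases of the class; for further cases it may hold less often.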